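`CC(C)(C)[CH:6]=[C:3]=O.O=[C:9]=[CH:1]F`

Which bonds change when the two ketenes below combine, and how does the barrier of this step stand among the steps of its class?

A tert-butyl group sits on C6 and a fluorine atom sits on C1, and each of these two carbons bears one hydrogen. The reaction as drawn is `CC(C)(C)[CH:6]=[C:3]=O.O=[C:9]=[CH:1]F>>CC(C)(C)[C@@H:6]1[C:3](=O)[C@@H:1](F)[C:9]1=O`. The step drawn here, read from left to right, is a [2+2] cycloaddition of two ketenes to a cyclobutane-1,3-dione.

One partner is tert-butylketene: C6 is doubly bonded to C3, and C3 is doubly bonded to its oxygen. The other partner is fluoroketene: C1 is doubly bonded to C9, and C9 is doubly bonded to its oxygen. Each molecule is thus a cumulated chain of carbon, carbon and oxygen, with C3 and C9 as the central carbons, each bonded to two neighbours only.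

Two new carbon-carbon bonds are needed. C6-C9 forms between the substituted end of one ketene and the central carbon of the other. C3-C1 forms between the central carbon of the one and the substituted end of the other. The pairing is crosswise: each ketene gives its substituted carbon to one new bond and its central carbon to the other. C6-C3 drops to a single bond, and C1-C9 drops to a single bond. The carbon-oxygen double bonds at C3 and C9 stay as drawn, and no bond breaks.

The product holds a new four-membered carbon ring, running C6, C3, C1, C9, in which the carbonyl carbons C3 and C9 are not bonded to each other, each lying between C6 and C1. C6 now bears the tert-butyl group and its hydrogen, and C1 the fluorine and its hydrogen.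

The geometries come from B3LYP-D3(BJ)/def2-SVP; the barriers, electronic energies in the gas phase, count from the separated molecules. At B3LYP/def2-SVP this step's barrier is 9.4 kcal/mol, at B3LYP-D3(BJ)/def2-SVP 2.9 kcal/mol: a move by -6.5 kcal/mol. Over 99 steps of the class, computed alike, that change has a median of -6.1 kcal/mol; its middle eight tenths run from -8.0 kcal/mol to -4.8 kcal/mol: this step lies inside that span. The barrier at B3LYP/def2-SVP with the class's median added came within 1.9 kcal/mol of the barrier at B3LYP-D3(BJ)/def2-SVP in eight of ten or more of these steps: allow for as much on a next step of the class. On this step itself 9.4 kcal/mol with the median added gives 3.3 kcal/mol, 0.4 kcal/mol from the 2.9 kcal/mol at B3LYP-D3(BJ)/def2-SVP: within that allowance.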